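How far has each of the four changing bonds come at the saddle point of this step? I read the structures before anything else. One reactant is `C[CH:5]=[CH2:2]`. It has a terminal methylene carbon, C2, and an inner carbon, C5, which bears a methyl group. The other reactant is `C=[N:9][CH:8](N)[OH:4]`. Here C8 carries three things: the imine nitrogen N9, an amino group, and the hydroxyl oxygen O4 with its hydrogen H4. The products are `C=[N:9][CH:5](C)[CH3:2]` and `N[CH:8]=[O:4]`. I compare the two sides bond by bond. C5-N9 forms. C2-H4 forms. H4-O4 breaks. N9-C8 breaks. C5-C2 drops to a single bond. C8-O4 rises to a double bond. So the nitrogen and the hydrogen both go to the alkene, and a formamide molecule is what remains. I count the reacting atoms: C2, C5, N9, C8, O4, H4. At the transition state they form a ring of six atoms. What are the distances in that ring?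

The energies are electronic energies at B3LYP-D3/TZVP in the gas phase, each side as the set optimised it, each molecule on its own: the energies and the saddle point come from the RGD1 data set, which assigned the saddle point to this reaction with a trained classifier and reports no path followed from it at a DFT level. Ours are the bond orders (Wiberg, IAO basis) and the IAO charges, at B3LYP-D3(BJ)/def2-SVP on the set's geometries.

The optimised saddle point has C2-H4 at 1.82 Å and C5-N9 at 1.61 Å and H4-O4 at 1.03 Å and N9-C8 at 1.57 Å at the transition state. Distances alone do not tell me each bond's share of its change. I take the two new bonds and ask for the bond orders: the bond order of C5-N9 at the transition state, 0.76, is larger than that of C2-H4, 0.21. In shares, C5-N9 has made 77% of its change in bond order at the transition state, and C2-H4 has made 22% of its change in bond order. I commit to that: C5-N9 is further along than C2-H4 at the transition state. Now the two breaking bonds. On the bond to hydrogen, H4-O4 has made 24% of its change in bond order at the transition state. On the bond from nitrogen to C8, N9-C8 has made 16% of its change in bond order. Against that breaking bond at the same nitrogen, C5-N9 is further along than N9-C8 at the transition state. Where does the saddle point stand as a whole? Over the ring, the four forming and breaking bonds have made 35% of their change in bond order on average at the transition state, and this is an early transition state. Now the energies. How high is the climb? The calculation finds a 42.0 kcal/mol barrier above the separate reactants. How do the two sides compare? The step has a reaction energy of -26.2 kcal/mol. For the way back I note a reverse barrier above the separate products that comes to 68.2 kcal/mol.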